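The question: which bonds change in the step `[H]/N=N/C(=C)[NH:7][CH:9]=O>>[H][H].[H]/N=N/C(=C)[N:7]=[C:9]=O`, and where does its barrier stand among the barriers of its class? In the reactant `[H]/N=N/C(=C)[NH:7][CH:9]=O`, N7 bears H7 and is bonded to C9 and to an unlabelled carbon of the vinyl unit, while C9 bears H9 and a doubly bonded oxygen. N7, C9 and their two hydrogens thus belong to a formamide group attached through nitrogen. Its class: steps of two public data sets, computed anew, in which bonds between the same elements form, break and change their order in the same pattern. The vinyl carbon next to N7 carries two further groups: a methylene end, joined to it by a carbon-carbon double bond, and a diazenyl group, a nitrogen-nitrogen double bond whose outer nitrogen bears a hydrogen of its own.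

One molecule enters the step and two leave it. C9 gives up H9 and N7 gives up H7, which stand on neighbouring atoms of the reactant. The C9-H9 bond breaks, the N7-H7 bond breaks, and the H7-H9 bond forms. N7-C9 rises to a double bond. At the saddle point the reacting atoms H9, H7, N7 and C9 form a ring of four atoms. One product is the hydrogen molecule `[H][H]`, which holds the new H7-H9 bond. The other product, `[H]/N=N/C(=C)[N:7]=[C:9]=O`, has an isocyanate group on the vinyl carbon: N7 now bears that carbon and C9 alone, and C9 bears the double bonds to N7 and to oxygen. The methylene end and the diazenyl group are drawn alike on both sides of the step.

Both barriers are electronic energies in the gas phase, counted from the minimum at the reactant end of the path, on geometries from B3LYP-D3(BJ)/def2-SVP. -1.6 kcal/mol: by so much this step's barrier moves from M06-2X/def2-TZVP, 87.8 kcal/mol, to ωB97M-V/def2-TZVP, 86.2 kcal/mol. For that change the class's median is -1.1 kcal/mol over 52 steps computed alike; eight of ten lie between -1.6 kcal/mol and -0.6 kcal/mol; this step lies at the lower edge of that span. What to allow for on a next step of this class computed alike: 0.5 kcal/mol around the barrier at M06-2X/def2-TZVP with the class's median added, as in eight of ten or more of these steps. On this step itself 87.8 kcal/mol with the median added gives 86.7 kcal/mol, 0.5 kcal/mol from the 86.2 kcal/mol at ωB97M-V/def2-TZVP: within that allowance; without the median added the miss is 1.6 kcal/mol; this step is itself among the 52 steps counted.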